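Start with what is drawn. The nucleophile is `[SH-:4]`, a bare anion on sulfur. Its partner is `CC(C)[CH2:8][N+:6](C)(C)C`, a quaternary ammonium cation. The reacting carbon C8 is a methylene group with the charged nitrogen N6 on one side and a carbon bearing two methyl groups on the other. N6 carries three methyl groups besides. In the step S4-C8 forms and C8-N6 breaks, which gives the thiol `CC(C)CS` and the amine `CN(C)C`. An anion and a cation go in, two neutral molecules come out.

The forecaster pictured a backside substitution through one transition state. It reasoned that the soft sulfur anion should attack carbon readily. The branching next to C8 was expected to hamper the approach and add something to the climb. The forecaster judged the departing neutral amine to be a decent leaving group, and it thought a good halide would leave more easily. It also reasoned that the attraction between the opposite charges should help the transition state, and that this would partly offset the cost of stripping solvent from the small anion. For the reaction energy, the forecaster argued that the bond to the charged nitrogen should be weak, and that cancelling the charges would push the step strongly toward products even with the solvent model damping the effect.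

Before any energy, the convention: unless something else is named, an energy here is an electronic energy at ωB97M-V/def2-TZVP on geometries from B3LYP-D3(BJ)/ma-def2-SVP (with p functions on hydrogen) in a conductor-like polarizable continuum model of acetonitrile, and a barrier is counted from the separated molecules; the geometries were optimised in that medium too. For this saddle point the calculation finds a barrier in electronic energy above the separated molecules at ωB97M-V/def2-TZVP//B3LYP-D3(BJ)/ma-def2-SVP (with p functions on hydrogen) in a conductor-like polarizable continuum model of acetonitrile that comes to 26.7 kcal/mol. On the height of the climb, the blind forecast of 21.0 kcal/mol for the barrier in electronic energy above the separated molecules at ωB97M-V/def2-TZVP//B3LYP-D3(BJ)/ma-def2-SVP (with p functions on hydrogen) in a conductor-like polarizable continuum model of acetonitrile was 5.7 kcal/mol too low. Across the whole step the calculation arrives at a -6.4 kcal/mol reaction energy in electronic energy between the separate, relaxed molecules of the two sides at ωB97M-V/def2-TZVP//B3LYP-D3(BJ)/ma-def2-SVP (with p functions on hydrogen) in a conductor-like polarizable continuum model of acetonitrile. The blind forecast of -30.0 kcal/mol for the reaction energy in electronic energy between the separate, relaxed molecules of the two sides at ωB97M-V/def2-TZVP//B3LYP-D3(BJ)/ma-def2-SVP (with p functions on hydrogen) in a conductor-like polarizable continuum model of acetonitrile was 23.6 kcal/mol too low.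

From where is that barrier counted? The two ions can pair up before they react, and that pair is a second starting point. Counting from there gives a barrier in electronic energy above the complex of the two partners at ωB97M-V/def2-TZVP//B3LYP-D3(BJ)/ma-def2-SVP (with p functions on hydrogen) in a conductor-like polarizable continuum model of acetonitrile that comes to 32.7 kcal/mol.

What remains is the method applied to the same geometries: with the saddle point and the minima on both sides kept as optimised at B3LYP-D3(BJ)/ma-def2-SVP (with p functions on hydrogen), the barrier in electronic energy above the separated molecules in a conductor-like polarizable continuum model of acetonitrile comes to 23.6 kcal/mol at B3LYP-D3(BJ)/ma-def2-SVP (with p functions on hydrogen), 20.4 kcal/mol at B3LYP-D3(BJ)/def2-TZVP, 23.7 kcal/mol at PBE0-D3(BJ)/def2-TZVP, 28.9 kcal/mol at ωB97X-D/def2-TZVP and 26.7 kcal/mol at ωB97M-V/def2-TZVP.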